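`[BH3-:1][NH3+:4].C[C:3](C)=[N:5]c1ccc(Br)cc1`

Two methyl groups sit on C3 of the imine, a phenyl ring sits on N5, and three hydrogens each sit on B1 and N4 of the amine borane: `[BH3-:1][NH3+:4].C[C:3](C)=[N:5]c1ccc(Br)cc1>>[BH2:1][NH2:4].C[CH:3](C)[NH:5]c1ccc(Br)cc1`. As drawn, from left to right, this step is a transfer of two hydrogens from an amine borane to an imine.

The amine borane `[BH3-:1][NH3+:4]` consists of B1 and N4 joined by one bond, and it is drawn with a formal negative charge on B1 and a formal positive charge on N4. Of the three hydrogens on B1, H1 is the one that reacts; of the three on N4, H4 is the one that reacts. The other two hydrogens on each of these atoms stay in place. The imine `C[C:3](C)=[N:5]c1ccc(Br)cc1` is neutral as drawn, and C3 and N5 are joined by a double bond. The two remaining bonds of C3 go to the methyl groups. The remaining bond of N5 goes to a carbon of the phenyl ring, and the bromine stands on the ring carbon opposite that one. The methyl groups, the ring and the bromine take part in none of the bond changes.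

H4-N4 breaks and H4-N5 forms. B1-H1 breaks and H1-C3 forms. C3-N5 drops to a single bond. The link between B1 and N4 is drawn as a single line on both sides of the arrow.

The products are `C[CH:3](C)[NH:5]c1ccc(Br)cc1`, in which C3 bears the former H1 beside its two methyl groups and N5 bears the former H4 beside its ring, and `[BH2:1][NH2:4]`, in which B1 and N4 each bear two hydrogens and are neutral as drawn.

In this class two molecules meet at the saddle point; level, geometries and harmonic frequencies: B3LYP-D3(BJ)/def2-SVP; ideal gases, 298.15 K, 1 atm each; barriers count from the separated molecules. The Gibbs free energy of activation is the electronic barrier plus the changes in zero-point energy and thermal enthalpy, plus the entropy term, which is minus the temperature times the change in entropy. The barrier goes from 5.3 kcal/mol in electronic energy to 16.5 kcal/mol in free energy: by +11.2 kcal/mol. The entropy term alone comes to +13.4 kcal/mol: at the saddle point two molecules move as one unit, and free motion has turned into vibration. 51 reactions counted for the class: a median correction of +10.0 kcal/mol, four in five between +9.1 kcal/mol and +11.7 kcal/mol; here it lies inside that range. A margin of 1.7 kcal/mol around the electronic barrier plus 10.0 kcal/mol took in at least four in five of these reactions: keep it for a further reaction. For this reaction the sum is 15.3 kcal/mol, the computed barrier 16.5 kcal/mol: a gap of 1.2 kcal/mol, inside the margin. B3LYP-D3(BJ)/def2-SVP puts this step's electronic barrier too low: on the same geometries ωB97M-V/def2-TZVP gives 12.4 kcal/mol.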